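`C1CC1[C:1](C1CC1)=[O+:5][O-:2].C[OH:9]`

Two cyclopropyl groups sit on C1, the carbon that takes up the new oxygen, and a methyl group sits on O9, the oxygen that gives up its hydrogen, in the reaction `C1CC1[C:1](C1CC1)=[O+:5][O-:2].C[OH:9]>>C[O:9][C:1](C1CC1)(C1CC1)[O:5][OH:2]`. The step drawn here, read from left to right, is an addition of the O-H bond of a single water or alcohol molecule across a carbonyl oxide, computed in the gas phase. The left side holds two molecules. The carbonyl oxide `[O-:2][O+:5]=[C:1](C1CC1)C1CC1` has C1 doubly bonded to O5, with a formal positive charge on O5 and a formal negative charge on the terminal oxygen O2. C1 carries no hydrogen. The alcohol `C[OH:9]` is methanol, and H9 is its hydroxyl hydrogen on O9. The right side holds one molecule, `C[O:9][C:1]([O:5][OH:2])(C1CC1)C1CC1`, a hydroperoxide whose carbon C1 bears a methoxy group and the peroxide chain through O5. This product carries no formal charge. Two bonds are new on the product side. C1-O9 forms between the carbon of the carbonyl oxide and the oxygen of methanol, and O2-H9 forms at the terminal oxygen. One bond is gone: O9-H9 breaks, and H9 ends up on the oxygen of the other molecule. C1-O5 drops to a single bond. C1 has three bonded neighbours on the left side and four on the right. The two reaction energies told here are taken between the separate, relaxed molecules of the two sides, as the product side's energy less the reactant side's; in this class two molecules become one; everything here is at B3LYP-D3(BJ)/def2-SVP in the gas phase, the geometries and harmonic frequencies too. This step has an electronic reaction energy of -41.1 kcal/mol; with zero-point energy it stands at -38.3 kcal/mol: a correction of +2.8 kcal/mol. Every vibration keeps some energy even at absolute zero, its zero-point energy; one molecule made from two has more vibrations than the two had together. Over 22,029 computed steps of every class in which two molecules become one (up to 28 non-hydrogen atoms), the corrections centre on a median of +4.5 kcal/mol, with four in five between +3.4 kcal/mol and +5.6 kcal/mol; a step of an unknown class can go by this: add 4.5 kcal/mol to its electronic reaction energy, give or take 1.1 kcal/mol. That count is mostly of cycloadditions, though, and a whole class of any kind can lie outside its margin. For the 95 steps counted in this class alone the correction has a median of +3.7 kcal/mol and spans +2.9 kcal/mol to +4.9 kcal/mol in four cases of five; the step told here stands under that range. To estimate the reaction energy with zero-point energy of a further step of this class, add 3.7 kcal/mol to its electronic reaction energy and allow 1.2 kcal/mol, that range's farthest reach from its median; such a margin covers the correction alone and says nothing of how accurate either reaction energy is. On this step, by the count of molecules alone, -41.1 kcal/mol plus 4.5 kcal/mol gives -36.6 kcal/mol, 1.7 kcal/mol from the computed -38.3 kcal/mol: outside the count's margin of 1.1 kcal/mol. With the class known, -41.1 kcal/mol plus 3.7 kcal/mol comes to -37.4 kcal/mol, which leaves 0.9 kcal/mol to the computed -38.3 kcal/mol, inside the class's margin of 1.2 kcal/mol; of the two the class's rule lands nearer; a step beyond the end of the class's range that lies nearer the median can still lie inside the class's margin, which is that range's longer side.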